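Note to self on this sultine. The groups, straight off the drawing: `O=[S@@:7]1[CH2:8][C:6](c2ccccc2F)=[CH:5][CH2:2][O:9]1>>O=[S:7]=[O:9].Fc1ccccc1[C:6](=[CH2:8])[CH:5]=[CH2:2]`. The ring as drawn has six atoms. C6 carries the ortho-fluorophenyl ring and is double-bonded to C5. C8 is a methylene between C6 and S7, and C2 is a methylene between C5 and O9. S7 also bears an exocyclic oxygen, and O9 links S7 to C2.

As drawn, from left to right, this step is a retro-hetero-Diels-Alder loss of sulfur dioxide from a sultine to a diene.

Reading the two sides against each other, C8-S7 and C2-O9 break. C6-C5 drops to a single bond. C8-C6 and C5-C2 rise to double bonds, and O9-S7 rises to a double bond.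

The forecaster reasoned that rings of this kind would give up sulfur dioxide under gentle heating. It inferred the height of the barrier from that. The forecaster expected the fragmentation to be uphill in bare electronic energy. It argued that the new sulfur-oxygen double bond and the conjugated diene would be offset by the two lost sigma bonds. The forecaster judged the ring to be a fairly stable arrangement. It thought that conjugation with the aryl ring would only partly compensate.

How high is the climb? The convention for everything below: unless something else is named, an energy here is an electronic energy at ωB97M-V/def2-TZVP on geometries from B3LYP-D3(BJ)/def2-SVP in the gas phase, and a barrier is counted from the reactant at its lowest located minimum. The calculation gives a 24.2 kcal/mol barrier in electronic energy above the reactant at its lowest located minimum at ωB97M-V/def2-TZVP//B3LYP-D3(BJ)/def2-SVP in the gas phase. The blind forecast of 25.0 kcal/mol for the barrier in electronic energy above the reactant at its lowest located minimum at ωB97M-V/def2-TZVP//B3LYP-D3(BJ)/def2-SVP in the gas phase lies 0.8 kcal/mol over the calculated value and counts as a hit.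

Now the same saddle point in other kinds of energy. Next comes a 22.5 kcal/mol barrier in electronic energy with zero-point energy above the reactant at its lowest located minimum at ωB97M-V/def2-TZVP//B3LYP-D3(BJ)/def2-SVP in the gas phase.

The enthalpy of activation is the enthalpy difference between the saddle point and the reactant minimum, with zero-point and thermal terms on top of the electronic energy.

Here that quantity is a 22.6 kcal/mol barrier in enthalpy above the reactant at its lowest located minimum at ωB97M-V/def2-TZVP//B3LYP-D3(BJ)/def2-SVP in the gas phase. Free energy brings a 22.5 kcal/mol barrier in free energy (harmonic, 1 atm) above the reactant at its lowest located minimum at ωB97M-V/def2-TZVP//B3LYP-D3(BJ)/def2-SVP in the gas phase. Going from electronic energy to free energy (harmonic, 1 atm) at B3LYP-D3(BJ)/def2-SVP in the gas phase lowers the barrier, counted from the reactant at its lowest located minimum, by 1.7 kcal/mol. Treating the low modes differently gives a 22.4 kcal/mol barrier in free energy (low modes after Grimme, 1 atm) above the reactant at its lowest located minimum at ωB97M-V/def2-TZVP//B3LYP-D3(BJ)/def2-SVP in the gas phase. Changing the standard state gives a 22.5 kcal/mol barrier in free energy (harmonic, 1 M) above the reactant at its lowest located minimum at ωB97M-V/def2-TZVP//B3LYP-D3(BJ)/def2-SVP in the gas phase, and with the low modes treated as before it gives a 22.4 kcal/mol barrier in free energy (low modes after Grimme, 1 M) above the reactant at its lowest located minimum at ωB97M-V/def2-TZVP//B3LYP-D3(BJ)/def2-SVP in the gas phase.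

On to the choice of functional and basis set: with the saddle point and the minima on both sides kept as optimised at B3LYP-D3(BJ)/def2-SVP, the barrier in electronic energy above the reactant at its lowest located minimum in the gas phase comes to 19.8 kcal/mol at B3LYP-D3(BJ)/def2-SVP, 25.0 kcal/mol at M06-2X/def2-TZVP, 25.1 kcal/mol at ωB97X-D/6-311+G(d,p), 23.3 kcal/mol at ωB97X-D/def2-TZVP and 24.2 kcal/mol at ωB97M-V/def2-TZVP. In electronic energy in the gas phase, the change from B3LYP-D3(BJ)/def2-SVP to M06-2X/def2-TZVP//B3LYP-D3(BJ)/def2-SVP raises the barrier, counted from the reactant at its lowest located minimum, by 5.2 kcal/mol. Likewise, in electronic energy in the gas phase, the change from B3LYP-D3(BJ)/def2-SVP to ωB97X-D/6-311+G(d,p)//B3LYP-D3(BJ)/def2-SVP raises the barrier, counted from the reactant at its lowest located minimum, by 5.3 kcal/mol. The last pair: in electronic energy in the gas phase, the change from B3LYP-D3(BJ)/def2-SVP to ωB97X-D/def2-TZVP//B3LYP-D3(BJ)/def2-SVP raises the barrier, counted from the reactant at its lowest located minimum, by 3.5 kcal/mol.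

Where does the step lead? The path has a reaction energy of 7.9 kcal/mol in electronic energy between the minima at the two ends of the path at ωB97M-V/def2-TZVP//B3LYP-D3(BJ)/def2-SVP in the gas phase. It also has a reaction energy of 9.2 kcal/mol in electronic energy between the minima at the two ends of the path at B3LYP-D3(BJ)/def2-SVP in the gas phase. The step has a reaction energy of 10.7 kcal/mol in electronic energy between the separate, relaxed molecules of the two sides at ωB97M-V/def2-TZVP//B3LYP-D3(BJ)/def2-SVP in the gas phase. The blind forecast of 6.0 kcal/mol for the reaction energy in electronic energy between the separate, relaxed molecules of the two sides at ωB97M-V/def2-TZVP//B3LYP-D3(BJ)/def2-SVP in the gas phase lies 4.7 kcal/mol under the calculated value.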